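Start with what the drawing can vouch for: `[H]/N=[C:3]([C:1](=O)O)/[CH:5]=[N:4]/C>>C[N:4]([C:1](=O)O)[CH:5]=[C:3]=N`. On the left, C3 carries the carboxyl carbon C1 and a doubly bonded nitrogen with one hydrogen on it. Next to C3 stands C5, which has one hydrogen and a double bond to N4, and N4 carries the methyl group. On the right, the carboxyl group sits on N4, and C3 stands between two double bonds, one to C5 and one to the terminal nitrogen.

Which bonds have to change for that? C1-N4 forms and C1-C3 breaks. C3-C5 rises to a double bond, and C5-N4 drops to a single bond. The carboxyl group has therefore moved from C3 to N4.

A drawing gives no energies, and a sceptic wants to know what stands behind any figure. The saddle point and the minima on both sides were optimised at B3LYP-D3(BJ)/def2-SVP, and at that saddle point the reacting atoms C1, C3, C5 and N4 form a ring of four atoms. How high is the barrier to this shift of the carboxyl group? How do the two ends of the path compare? And how far do those figures differ at other levels on the same optimised structures?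

First the convention: unless something else is named, an energy here is an electronic energy at B3LYP-D3(BJ)/def2-SVP in the gas phase, and a barrier is counted from the minimum at the reactant end of the path. For the step, the calculation arrives at a 58.6 kcal/mol barrier in electronic energy above the minimum at the reactant end of the path at B3LYP-D3(BJ)/def2-SVP in the gas phase. For the two ends, it has a reaction energy in electronic energy between the minima at the two ends of the path at B3LYP-D3(BJ)/def2-SVP in the gas phase that comes to 2.7 kcal/mol.

Is that barrier a property of one level alone? What does M06-2X/def2-TZVP give for the same structures? Its single points yield a 61.1 kcal/mol barrier in electronic energy above the minimum at the reactant end of the path at M06-2X/def2-TZVP//B3LYP-D3(BJ)/def2-SVP in the gas phase. For the ends of the path they yield a reaction energy in electronic energy between the minima at the two ends of the path at M06-2X/def2-TZVP//B3LYP-D3(BJ)/def2-SVP in the gas phase that comes to 1.1 kcal/mol. What is the size of the shift? Set against B3LYP-D3(BJ)/def2-SVP, M06-2X/def2-TZVP//B3LYP-D3(BJ)/def2-SVP raises the barrier, counted from the minimum at the reactant end of the path, by 2.4 kcal/mol, both in electronic energy in the gas phase.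

One further level remains to be checked, again as single points on those structures. Here the calculation has a 61.1 kcal/mol barrier in electronic energy above the minimum at the reactant end of the path at ωB97M-V/def2-TZVP//B3LYP-D3(BJ)/def2-SVP in the gas phase. Between the two ends it finds a reaction energy in electronic energy between the minima at the two ends of the path at ωB97M-V/def2-TZVP//B3LYP-D3(BJ)/def2-SVP in the gas phase that comes to 3.6 kcal/mol. And the shift for this level? Set against B3LYP-D3(BJ)/def2-SVP, ωB97M-V/def2-TZVP//B3LYP-D3(BJ)/def2-SVP raises the barrier, counted from the minimum at the reactant end of the path, by 2.5 kcal/mol, both in electronic energy in the gas phase.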